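Take `C[C@@H:5]1[O:1][CH:8]=[C:9]1C1OCCO1>>C/[CH:5]=[C:9](\C1OCCO1)[CH:8]=[O:1]`. The one bond that has to break is O1-C5. O1-C8 rises to a double bond, C9-C5 rises to a double bond, and C8-C9 drops to a single bond. The reactant is a four-membered ring with one oxygen in it, and the product has lost that ring. As drawn, from left to right, this step is a four-electron ring opening of a 2H-oxete.

Now look at what sits on the reacting atoms. C5 carries the methyl group and a hydrogen, and C8 carries a hydrogen. C9 carries the second ring, a five-membered acetal with two oxygens, which you find unchanged in the product.

So what is open for you? How far does O1-C5 stretch on the way to the saddle point? How do the other three bonds stand at that moment? Which way does charge move? How high is the climb, and where does the step end?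

Start with the breaking bond. Along the path you go from an O1-C5 distance of 1.48 Å at the reactant end of the path to an O1-C5 distance of 1.99 Å at the transition state. For the bonds you need a yardstick: bond orders are Wiberg bond orders in the IAO basis and charges are IAO charges, at B3LYP-D3(BJ)/def2-SVP. The saddle point has O1-C5 with a bond order of 0.52 at the transition state. O1-C5 stands at 46% of its change in bond order. On the remaining bonds you find O1-C8 with a bond order of 1.38, C9-C5 with a bond order of 1.21 and C8-C9 with a bond order of 1.49.

And the charge across the breaking bond? The calculation has O1 with a charge of -0.38 e at the reactant end of the path and O1 with a charge of -0.43 e at the transition state. At the other end of that bond stand C5 with a charge of 0.12 e at the reactant end of the path and C5 with a charge of 0.11 e at the transition state.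

Where on the path are you at this point? The transition state is central, and along the path the bonds change in one stage.

Now the height. Note the convention: what follows is electronic energy at PBE0-D3(BJ)/def2-SVP on geometries from B3LYP-D3(BJ)/def2-SVP in the gas phase wherever nothing else is named, with each barrier counted from the reactant at its lowest located minimum. The step has a barrier of 26.4 kcal/mol in electronic energy above the reactant at its lowest located minimum at PBE0-D3(BJ)/def2-SVP//B3LYP-D3(BJ)/def2-SVP in the gas phase. Where does it end? The calculation closes the step with a reaction energy of -23.1 kcal/mol in electronic energy between the separate, relaxed molecules of the two sides at PBE0-D3(BJ)/def2-SVP//B3LYP-D3(BJ)/def2-SVP in the gas phase.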